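A: How far can the median of a class stand in for one of its members? I propose we test that on a single rearrangement.
B: Then start from the drawing. What is the molecule?
A: The reactant is `C[C@@:9](N)([O:1]N)[CH2:3][CH2:4]N`. C9 is a carbon with four different neighbours: a methyl group, an amino group, the oxygen O1 that carries a further amino group, and the chain carbon C3. C3 is bonded to C4, and C4 holds the terminal amino group.
B: And the product?
A: `C[C@:9](N)([CH2:4]N)[CH2:3][O:1]N`. C9 keeps its methyl and amino groups. Now C4 is attached to C9 directly, and O1 is attached to C3.
B: So which bonds change?
A: Two bonds form and two break. C9-C4 forms and C3-O1 forms. C3-C4 breaks and C9-O1 breaks. C9 stays bonded to C3 on both sides of the arrow. The reacting atoms C9, O1, C3 and C4 make a ring of four atoms at the transition state.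
B: Four bonds in one ring of four. Before we ask how high that lies, fix the convention.
A: For what comes next, barriers are counted from the minimum at the reactant end of the path; unless something else is named they are given in electronic energy, in the gas phase, at ωB97M-V/def2-TZVP//B3LYP-D3(BJ)/def2-SVP.
B: How high is the climb for this molecule itself?
A: The calculation finds a barrier of 93.7 kcal/mol in electronic energy above the minimum at the reactant end of the path at ωB97M-V/def2-TZVP//B3LYP-D3(BJ)/def2-SVP in the gas phase.
B: And across the step?
A: The two ends are separated by a reaction energy of 7.8 kcal/mol in electronic energy between the minima at the two ends of the path at ωB97M-V/def2-TZVP//B3LYP-D3(BJ)/def2-SVP in the gas phase.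
B: Now the class. What makes it one, and over what is it counted?
A: Both points can be said exactly.
What makes these reactions one class: C9-C4 and C3-O1 form, and C3-C4 and C9-O1 break; one reactant molecule; the RGD1 data set, computed anew at B3LYP-D3(BJ)/def2-SVP. Nothing else is shared by rule.
The numbers of the class are counted over the 57 reactions of this class from the RGD1 data set that we have computed anew, each with a path of our own that joins its two ends.
B: Where does the anchor lie?
A: The count yields a median barrier of the class of 86.7 kcal/mol in electronic energy above the minimum at the reactant end of the path. Toward the bottom of the spread stands a 10th-percentile barrier of the class of 81.9 kcal/mol.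
B: That median includes our own case. What does the card say when it is left out?
A: In that test, the class card's estimate of 86.6 kcal/mol for the barrier in electronic energy above the minimum at the reactant end of the path at ωB97M-V/def2-TZVP//B3LYP-D3(BJ)/def2-SVP in the gas phase, made without this reaction, came out 7.1 kcal/mol too low.
B: What is the card's usual record of this sort?
A: Over the counted reactions it has a mean absolute error of 4.1 kcal/mol for the card's own estimate of the barrier in electronic energy (the median of the other members), each member left out in turn.
B: Turn to the lengths, then. Take the forming carbon-carbon bond.
A: For that bond, the class card's estimate of 2.15 Å for C9-C4 at the transition state, made without this reaction, came out 0.20 Å too short. The optimised saddle point has a C9-C4 distance of 2.35 Å at the transition state.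
B: And the forming bond to oxygen?
A: Here the class card's estimate of 2.39 Å for C3-O1 at the transition state, made without this reaction, came out 0.32 Å too long, beside a C3-O1 distance of 2.07 Å at the transition state.
B: The breaking C3-C4 bond has a spread in the class, I take it?
A: It runs from a 10th-percentile C3-C4 length of 2.06 Å at the transition states of the class to a 90th-percentile C3-C4 length of 2.37 Å. For our case the class card's estimate of 2.23 Å for C3-C4 at the transition state, made without this reaction, came out 0.08 Å too long, and the computed structure shows a C3-C4 distance of 2.15 Å at the transition state.
B: That leaves C9-O1.
A: There the class card's estimate of 2.17 Å for C9-O1 at the transition state, made without this reaction, came out 0.28 Å too short, and the saddle point itself has a C9-O1 distance of 2.45 Å at the transition state.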